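In `Br[C:9]#[N+:7][O-:4].CC(C)(C)[C:8](c1ncco1)=[S:2]>>CC(C)(C)[C@@:8]1(c2ncco2)[O:4][N:7]=[C:9](Br)[S:2]1` two bonds have to be made, C9-S2 and O4-C8, and no pair of atoms comes apart; what has to give way is one of the three bonds between C9 and N7 and one of the two between S2 and C8. The step drawn here, read from left to right, is a 1,3-dipolar cycloaddition of a nitrile oxide to a thiocarbonyl group.

The left side holds two molecules. The first, `Br[C:9]#[N+:7][O-:4]`, is a nitrile oxide with bromine on C9. Its C9 is triple-bonded to N7, N7 carries the formal positive charge, and O4, on the far end of the chain, carries the formal negative charge. The second, `CC(C)(C)[C:8](c1ncco1)=[S:2]`, is a thioketone. Its C8 is double-bonded to S2 and also holds a tert-butyl group and an oxazole ring, attached through the ring carbon that lies between the ring's nitrogen and oxygen.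

The right side holds one molecule, `CC(C)(C)[C@@:8]1(c2ncco2)[O:4][N:7]=[C:9](Br)[S:2]1`, with a new ring of five atoms in the order C8, O4, N7, C9, S2. The formal charges on N7 and O4 are gone, and the product is drawn with none. In this ring C9 has a double bond to N7, a single bond to S2, and the bromine. S2-C8 drops to a single bond. C8 carries O4, S2, the tert-butyl group and the oxazole ring, four different groups, and the drawing gives this stereocentre one configuration.

One set of geometries, optimised at B3LYP-D3(BJ)/def2-SVP, serves both levels; each reaction energy is taken between the separate, relaxed molecules of the two sides; all energies are electronic energies in the gas phase. This step's reaction energy reads -43.0 kcal/mol at B3LYP-D3(BJ)/def2-SVP and -52.1 kcal/mol at ωB97M-V/def2-TZVP, a shift of -9.1 kcal/mol. In this class, with 71 steps counted, the same change of level shifts the reaction energy by -7.5 kcal/mol in the median, by -9.4 kcal/mol to -6.5 kcal/mol in eight of ten; this step, one of those counted, lies inside that span. On a further step of the class, its reaction energy at B3LYP-D3(BJ)/def2-SVP less 7.5 kcal/mol stands for the one at ωB97M-V/def2-TZVP, usually to within 1.9 kcal/mol, that span's farthest reach from its median; that margin is on the change of level alone. This step by the rule: -43.0 kcal/mol less 7.5 kcal/mol comes to -50.5 kcal/mol; at ωB97M-V/def2-TZVP the calculation gives -52.1 kcal/mol, a gap of 1.6 kcal/mol, inside the margin.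

How often such an estimate holds was counted on some computed cases of the class; for further cases it may hold less often.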